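Good morning, everyone; eyes on the board. We begin at the reactant end of the path, with every bond still as drawn: `C[N+:8](=[CH2:3])[N-:9]C(=O)C(F)(F)F.CO/[CH:7]=[CH:2]/C>>CO[C@H:7]1[N:9](C(=O)C(F)(F)F)[N:8](C)[CH2:3][C@@H:2]1C`. The step drawn here, read from left to right, is a 1,3-dipolar cycloaddition of an azomethine imine to an alkene.

Take the partners one at a time. In `C[N+:8](=[CH2:3])[N-:9]C(=O)C(F)(F)F` you see a chain of three atoms, C3, N8 and N9. N8 carries the formal plus charge, a methyl group and a double bond to the methylene carbon C3. N9 is bonded to N8, carries the formal minus charge and bears a carbonyl group with a trifluoromethyl group on it. Now turn to `CO/[CH:7]=[CH:2]/C`. Its double bond joins C7, which bears the methoxy group, to C2, which bears a methyl group. Compare the two sides of the arrow and you can read off the bonds. C3-C2 forms, and N9-C7 forms. C3-N8 drops to a single bond, and C2-C7 drops to a single bond. The product, `CO[C@@H]1[C@@H](C)CN(C)N1C(=O)C(F)(F)F`, holds a five-membered ring with its two nitrogens side by side, and the methoxy and methyl groups stand on neighbouring ring carbons.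

Two bonds form, and what is open is how the path takes them. You need two conventions for what comes. What follows is electronic energy at B3LYP-D3(BJ)/def2-SVP in the gas phase, with each barrier counted from the complex of the two partners, wherever nothing else is named. This step's numbers are for its endo transition state, which lies above the exo one. Endo and exo go by the alkene's methyl group here, and not by its ether group. As for the bonds, the bond orders are of Wiberg's kind, in the IAO basis.

Put your eye on C3 and C2, then on N9 and C7. 24% into the stretch of the path in which the bonds change, the electronic energy at B3LYP-D3(BJ)/def2-SVP in the gas phase stands at 12.2 kcal/mol above the complex of the two partners; C3-C2 is 2.08 Å long (bond order 0.41), N9-C7 is 2.72 Å long (0.10).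

How high is the barrier on this path? The calculation gives a barrier that comes to 12.7 kcal/mol above the complex of the two partners, in electronic energy at B3LYP-D3(BJ)/def2-SVP in the gas phase. Repeating the energy on the same geometry yields a barrier that comes to 15.7 kcal/mol above the complex of the two partners, in electronic energy at ωB97M-V/def2-TZVP//B3LYP-D3(BJ)/def2-SVP in the gas phase.

And where on the path does the transition state lie? 29% of the stretch of the path in which the bonds change lies before the transition state. At that saddle point, how do C3-C2 and N9-C7 compare? C3-C2 is further along than N9-C7 at the transition state. Is the transition state early or late? At the transition state the two forming bonds stand, on average, at 32% of their change in bond order; under 40% counts as early and over 60% as late, so it is early; the per cent of the stretch measures something else, the place on the way.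

Over the whole stretch, do C3-C2 and N9-C7 change together or one after the other? Along the path C3-C2 changes before N9-C7. At what point does each of them reach its midpoint? C3-C2 has made half of its change by 28% of the stretch of the path in which the bonds change, and N9-C7 has made half of its change by 71% of that stretch. The path has a single stage.

Now stay with N9 and C7, the atoms that close the ring. 99% into the stretch of the path in which the bonds change, the electronic energy at B3LYP-D3(BJ)/def2-SVP in the gas phase stands at 11.7 kcal/mol below the complex of the two partners; C3-C2 is 1.55 Å long (bond order 0.97), N9-C7 is 1.60 Å long (0.84). From the point at 99% of that stretch the energy has 17.4 kcal/mol yet to fall to the minimum at the product end of the path. The step comes out with a reaction energy of -29.1 kcal/mol between the minima at the two ends of the path, in electronic energy at B3LYP-D3(BJ)/def2-SVP in the gas phase.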